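The forecaster pictured a bridge at first sight of these structures. `CC(C)(O[C@@:10](Oc1ccccc1)([O-:3])[NH2+:9][C@H](C(=O)OC)[C@H]1ON=C(Br)C1)C.[nH:5]1[c:11](cccc1)=[O:7]>>CC(C)(O[C@:10](Oc1ccccc1)([NH:9][C@H](C(OC)=O)[C@H]1ON=C(Br)C1)[OH:3])C.[OH:7][c:11]1[n:5]cccc1`

In kind, the step is a proton relay via 2-pyridone that turns a zwitterionic tetrahedral adduct into the neutral one.

I read the left side. N9 carries H9 and a formal positive charge. O3 sits on C10 with a formal negative charge. C10 also bears the phenoxy and tert-butoxy groups. In the pyridone, N5 carries H5 and C11 bears O7 as a carbonyl oxygen. Now the right side. O3 carries the former H5, O7 carries the former H9, and N9 is neutral. I count the changes. Two bonds form: O3-H5 and H9-O7. Two bonds break: N9-H9 and N5-H5.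

The forecaster reasoned that separated charges on nearby atoms should be very unfavourable in the gas phase. It thought that neutralising them should release a great deal of energy. The forecaster judged the alkoxide to be far stronger as a base than the pyridone nitrogen as an acid. It expected a very early and almost downhill step. The forecaster guessed a barrier from this picture.

The forecaster expected the two transfers to be out of step. It reasoned that the alkoxide O3 should pull H5 first. The pyridone should then look like an anion, and that anion should make O7 a stronger base for drawing H9 from N9. The forecaster pictured N5-H5 as strongly stretched at the saddle point. N9-H9 should be stretched less, because the ammonium proton should move only once negative charge has built up on the pyridone oxygen.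

I turn to the calculation, and I need an energy.

OrbMol v2 (a neural network potential) supplied geometries and energies.

Gas-phase free energy (298 K, 1 atm, Grimme's treatment of low modes) is meant, measured from the reactant-side minimum; at the reactant end the molecules lie together as a single complex.

The height comes first. The calculation returns a barrier of 1.8 kcal/mol. The blind forecast of 3.0 kcal/mol for the barrier lies 1.2 kcal/mol over the calculated value. The start is one located arrangement of the partners, in one conformer, which need not be the lowest.

I note the balance of the step too. It carries a -2.7 kcal/mol reaction energy from the first minimum to the last, where the products lie together as one complex.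

Now the geometry, one proton at a time. Bond orders are Wiberg's, from GFN2-xTB.

I take H9. Its bond to the ammonium nitrogen comes with N9-H9 measuring 1.05 Å at the path's start and N9-H9 at 1.32 Å in the transition structure. The forecast of 1.22 Å for N9-H9 is 0.10 Å shorter than the calculated value.

I stay with H9 and go to the receiving oxygen. There I read H9-O7 at 1.19 Å at the saddle and H9-O7 at 0.99 Å at the end of the path. The two bonds around this proton carry an N9-H9 bond order of 0.40 at the saddle point and an H9-O7 bond order of 0.47.

The heavy atoms come next. The pyridone carbonyl shows an O7-C11 bond order of 1.33. On the other partner I read a C10-O3 bond order of 1.22.

Now H5. Its new bond shows O3-H5 at 1.42 Å at the saddle and O3-H5 at 1.00 Å in the path's last minimum. I set the two receiving oxygens beside each other. H9-O7 in the transition structure, 1.19 Å, is shorter than O3-H5, 1.42 Å.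

I check the orders around this proton. They come to an O3-H5 bond order of 0.22 at the transition state and an N5-H5 bond order of 0.66.

One length remains. The pyridone nitrogen shows N5-H5 at 1.04 Å at the reactant end and N5-H5 at 1.11 Å at the saddle. The guess of 1.40 Å for N5-H5 is 0.29 Å longer than the calculated value. The forecast that H5 would move first does not hold, as H9 is further along at the saddle. The potential was trained to match ωB97M-V with def2-TZVPD. To match DFT on similar steps, the energy of the saddle point was lowered by three tenths of a kcal/mol.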